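`N#C[CH2:7][N+:5]#[C-:6]`

Start with what hangs on the methylene carbon C7 in `N#C[CH2:7][N+:5]#[C-:6]>>N#C[CH2:7][C:6]#[N:5]`: a cyano group, two hydrogens and the nitrogen N5. The step drawn here, read from left to right, is a rearrangement of an isocyanide to a nitrile.

C7 has four neighbours, and the cyano group is the one carbon substituent it carries. N5 has two neighbours, C7 and C6, and is drawn with a formal positive charge. C6 is the terminal atom of the isocyanide group: its sole neighbour is N5, a triple bond joins the two, and it is drawn with a formal negative charge. The two charges sit on adjacent atoms and cancel, leaving a neutral molecule. Neither structure contains a ring; each is an open chain of five heavy atoms. The cyano group on C7 has its own carbon and nitrogen, which carry no labels, and it is drawn identically on both sides of the arrow. The two hydrogens on C7 are also unchanged in the drawing.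

Two bonds change, and both belong to C7. C7-N5 breaks. C7-C6 forms. The triple bond between N5 and C6 stands in both structures, so these two atoms stay joined to each other while the atom that C7 holds changes from nitrogen to carbon. No atom is gained or lost: left and right have the same atoms in a different connection, and one molecule stands on each side of the arrow.

What is new in the product, `N#C[CH2:7][C:6]#[N:5]`, is the C7-C6 bond: C7 now carries two cyano groups, C6 bears C7 and N5, and N5 is a terminal nitrogen. Neither of these two atoms carries a formal charge there.

B3LYP-D3(BJ)/def2-SVP for energies, geometries and harmonic frequencies alike, an ideal gas at 298.15 K and 1 atm; in this class one molecule passes through the saddle point, and barriers count from the reactant at its lowest located minimum. The Gibbs free energy of activation is the electronic barrier plus the changes in zero-point energy and thermal enthalpy, plus the entropy term, which is minus the temperature times the change in entropy. In electronic energy 43.0 kcal/mol, in free energy 41.2 kcal/mol: this reaction's correction comes to -1.8 kcal/mol. 192 reactions of the class are counted: their median correction is -1.5 kcal/mol, and four of five run from -1.9 kcal/mol to -1.3 kcal/mol; here it lies inside that range. Taking 1.5 kcal/mol off the electronic barrier of each of these reactions gave the one in free energy to within 0.4 kcal/mol in at least four cases in five: the margin to keep. Here: 43.0 kcal/mol less 1.5 kcal/mol leaves 41.5 kcal/mol, against 41.2 kcal/mol computed: 0.3 kcal/mol apart, inside the margin.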